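The groups on and next to the reacting atoms can be read from the drawing of the step: `FC(F)(F)C(F)(F)[C:7](/[CH:1]=[CH:6]\[CH:3]=[CH2:2])=[O:9]>>FC(F)(F)C(F)(F)[C:7]1=[CH:1][CH:6]=[CH:3][CH2:2][O:9]1`. The step drawn here, read from left to right, is a 6 pi electrocyclic ring closure.

One reacting atom, C2, is the methylene end of an open chain. The other, O9, is the carbonyl oxygen of a ketone. Next to O9 stands the carbonyl carbon C7, which carries a pentafluoroethyl group, five fluorines spread over two carbons. The same carbon C7 also carries the chain of four carbons, running through C1, C6 and C3 to C2. That chain has two conjugated double bonds, C1-C6 and C3-C2, and no substituent beyond hydrogen. The C1-C6 double bond is drawn cis.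

The reactant is thus an open-chain dienyl ketone. The product is a single six-membered ring holding one oxygen and five carbons, with the pentafluoroethyl group as its only substituent. One new bond appears on the product side: C2-O9 forms and closes the ring. No bond breaks outright, and the remaining changes are changes of bond order. C7-O9 drops to a single bond, and the carbonyl group is gone. C2-C3 and C6-C1 each drop to a single bond. C3-C6 rises to a double bond, and C1-C7 rises to a double bond. O9 is now a ring ether oxygen, and C2 is a methylene carbon bonded to it.

The geometries, the harmonic frequencies and the energies all come from one level, B3LYP-D3(BJ)/def2-SVP in the gas phase; each reaction energy is the difference between the reactant and the product, each at its lowest located minimum: what the product side has, less what the reactant side has; in this class one molecule becomes another. A correction of +1.7 kcal/mol leads from this step's reaction energy of -1.9 kcal/mol in electronic energy to -0.2 kcal/mol with zero-point energy. Zero-point energy is what vibrations hold even at absolute zero; the number of molecules stays the same, so no free motion is traded for vibration: the correction comes from vibrations that have grown stiffer or softer. Class aside, over 14,077 computed steps in which one molecule becomes another, none larger than 26 non-hydrogen atoms, around a median of 0.0 kcal/mol, four in five of the corrections lie from -0.9 kcal/mol to +1.8 kcal/mol; for a step whose class is not counted, that gives: the electronic reaction energy as it stands, margin 1.8 kcal/mol. The 178 steps counted for this class have their median correction at +1.9 kcal/mol, and four in five of the corrections lie between +1.6 kcal/mol and +2.1 kcal/mol; this step lies inside that range. With the class known, add 1.9 kcal/mol to a further step's electronic reaction energy to get the one with zero-point energy, with a margin of 0.3 kcal/mol (how far that range reaches from its median); it is the correction's spread that the margin measures: how accurate the reaction energy is at this level is another matter. On this step the coarser rule adds nothing: -1.9 kcal/mol against -0.2 kcal/mol computed, 1.7 kcal/mol apart, inside the coarser rule's margin of 1.8 kcal/mol. The class's rule on this step: -1.9 kcal/mol plus 1.9 kcal/mol gives 0.0 kcal/mol, 0.2 kcal/mol from the computed -0.2 kcal/mol, inside the class's margin of 0.3 kcal/mol; here the class's rule comes nearer.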